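The forecaster thought of a shift of an alkyl group on seeing this step: `C/[C:1](=[N:5]/[C-:7]=[NH2+])[CH2:3][CH2:4]N>>C[C:1](/[N:5]=[C:7](/N)[CH2:4]N)=[CH2:3]`. I read the drawing myself. C4 carries an amino group and is bonded to C3. C7 is the formally anionic carbon, joined to N5 and to a positively charged nitrogen. In the product C4 is bonded to C7. So C4-C3 breaks and C4-C7 forms. C1-C3 rises to a double bond. C1-N5 drops to a single bond. N5-C7 rises to a double bond. The bond from C7 to the positively charged nitrogen drops to a single bond.

Now the reasoning from the structures. The forecaster pictured C4 moving through a cyclic arrangement roughly equidistant from C3 and C7. It reasoned that such an arrangement should give poor overlap. The forecaster judged that breaking a carbon-carbon bond this way should cost a lot. The forecaster argued that C7 should engage the departing bond well as an electrophilic carbon, but this premise is probably mistaken, as an aminocarbene carbon like C7 is usually nucleophilic. The amino group on C7 and the nitrogen on C4 should give some polarization help. The forecaster expected a strongly exothermic step that should pull the transition state toward the reactant side. It reasoned that a real carbon-carbon bond would have to be largely broken before the new one could pay it back. The forecaster concluded that the transition state should be central. It expected C4-C3 to be clearly stretched and C4-C7 to be a little longer. It expected the barrier to land between the cost of the cleavage and the help from C7.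

I commit to nothing of my own here. I go to the calculation, one item at a time.

The saddle point is real, with a single imaginary frequency of 429i cm-1. I take the new bond now. The product carries C4-C7 at 1.54 Å at the product end of the path. The optimised saddle point has C4-C7 at 2.58 Å at the transition state. The forecast of 2.20 Å for C4-C7 was 0.38 Å too short.

Next, the bond that goes. The reactant carries C4-C3 at 1.53 Å at the reactant end of the path. The saddle point stretches it to C4-C3 at 2.52 Å at the transition state. For this distance, the forecast of 2.05 Å for C4-C3 was 0.47 Å too short. I set the two side by side: C4-C7 at the transition state, 2.58 Å, is longer than C4-C3, 2.52 Å.

Distances are settled. Now I ask how far each bond has come, and I fix the terms: charges are IAO charges and bond orders are Wiberg bond orders in the IAO basis, at B3LYP-D3(BJ)/def2-SVP. The migrating carbon shows a C4-C7 bond order of 0.29 at the transition state and a C4-C3 bond order of 0.29. Two other bonds show a C1-C3 bond order of 1.49 and a C1-N5 bond order of 1.34. C4-C7 has made 31% of its change in bond order. C4-C3 has made 71% of its change in bond order. I note the sequence: C4-C3 is further along than C4-C7 at the transition state. The two forming and breaking bonds have made 51% of their change in bond order on average at the transition state. Placing the saddle point along the step, the blind forecast that the transition state would be central holds: this is a central transition state.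

I stay with this point a moment. The calculation reports a synchronicity of 0.60 at the transition state. Then the motion itself. C4-C7 makes up 29% of the stretching of the two forming and breaking bonds in the imaginary mode. C4-C3 makes up 71% of the stretching of the two forming and breaking bonds in the imaginary mode. I check one atom at both places: the reactant has C3 with a charge of -0.27 e at the reactant end of the path, and the saddle point has C3 with a charge of -0.39 e at the transition state. The path runs in one stage.

Energy comes last. Barriers are counted from the minimum at the reactant end of the path; unless something else is named they are given in electronic energy, in the gas phase, at ωB97M-V/def2-TZVP//B3LYP-D3(BJ)/def2-SVP. The step as a whole comes with a reaction energy of -24.6 kcal/mol in electronic energy between the minima at the two ends of the path at ωB97M-V/def2-TZVP//B3LYP-D3(BJ)/def2-SVP in the gas phase. Now the climb: on the geometries optimised at B3LYP-D3(BJ)/def2-SVP, the saddle point's and those of the minima on both sides, the barrier in electronic energy above the minimum at the reactant end of the path in the gas phase comes to 50.4 kcal/mol at B3LYP-D3(BJ)/def2-SVP, 54.3 kcal/mol at M06-2X/def2-TZVP and 54.3 kcal/mol at ωB97M-V/def2-TZVP. The blind forecast of 33.0 kcal/mol for the barrier in electronic energy above the minimum at the reactant end of the path at ωB97M-V/def2-TZVP//B3LYP-D3(BJ)/def2-SVP in the gas phase was 21.3 kcal/mol too low.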